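Which number do I give when someone asks for the barrier of `COc1ccc(/[CH:1]=[CH:5]/[CH2:6][SiH3:8])cc1>>COc1ccc([C@H:1]([CH:5]=[CH2:6])[SiH3:8])cc1`?

That depends on what is being quoted, so let us build it up from the structures. Begin with the bonds: Si8-C1 forms and Si8-C6 breaks. The silyl group stands on the methylene carbon C6 on the left of the arrow, and on the right it stands on C1, the carbon that carries the methoxyphenyl ring. The double bond moves as well: C5-C1 drops to a single bond and C6-C5 rises to a double bond. As drawn, from left to right, this step is a 1,3-silyl shift of an allylsilane.

One molecule goes in and one molecule comes out, so there are no partners to bring together. Several questions are open. How high is the saddle point above the reactant? How far does the figure move when the kind of energy changes? From which minimum does the count start? And where does the step lead?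

Every figure here stands on one convention: energies are given in electronic energy at ωB97M-V/def2-TZVP//B3LYP-D3(BJ)/def2-SVP in the gas phase, unless something else is named, and a barrier is counted from the reactant at its lowest located minimum. On this footing, the calculation gives a barrier of 48.0 kcal/mol in electronic energy above the reactant at its lowest located minimum at ωB97M-V/def2-TZVP//B3LYP-D3(BJ)/def2-SVP in the gas phase.

Now take the kinds of energy one at a time, starting from that bare electronic figure. The first rung of the ladder brings a barrier of 46.9 kcal/mol in electronic energy with zero-point energy above the reactant at its lowest located minimum at ωB97M-V/def2-TZVP//B3LYP-D3(BJ)/def2-SVP in the gas phase. Going from electronic energy to electronic energy with zero-point energy at B3LYP-D3(BJ)/def2-SVP in the gas phase lowers the barrier, counted from the reactant at its lowest located minimum, by 1.1 kcal/mol. The next rung is a barrier of 46.4 kcal/mol in enthalpy above the reactant at its lowest located minimum at ωB97M-V/def2-TZVP//B3LYP-D3(BJ)/def2-SVP in the gas phase. Going from electronic energy to enthalpy at B3LYP-D3(BJ)/def2-SVP in the gas phase lowers the barrier, counted from the reactant at its lowest located minimum, by 1.6 kcal/mol. Then comes a barrier of 48.2 kcal/mol in free energy (harmonic, 1 atm) above the reactant at its lowest located minimum at ωB97M-V/def2-TZVP//B3LYP-D3(BJ)/def2-SVP in the gas phase. Going from electronic energy to free energy (harmonic, 1 atm) at B3LYP-D3(BJ)/def2-SVP in the gas phase moves the barrier, counted from the reactant at its lowest located minimum, by 0.2 kcal/mol, which counts as about the same. The treatment of the low modes is the next thing to vary, and here the step has a barrier of 47.7 kcal/mol in free energy (low modes after Grimme, 1 atm) above the reactant at its lowest located minimum at ωB97M-V/def2-TZVP//B3LYP-D3(BJ)/def2-SVP in the gas phase. Going from electronic energy to free energy (low modes after Grimme, 1 atm) at B3LYP-D3(BJ)/def2-SVP in the gas phase moves the barrier, counted from the reactant at its lowest located minimum, by 0.3 kcal/mol, which counts as about the same.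

One choice remains on this ladder. A standard state is the reference pressure or concentration assigned to each species when a free energy is quoted, and for a dissolved species it is a fixed concentration. The harmonic route now gives a barrier of 48.2 kcal/mol in free energy (harmonic, 1 M) above the reactant at its lowest located minimum at ωB97M-V/def2-TZVP//B3LYP-D3(BJ)/def2-SVP in the gas phase. The route with the treated low modes gives a barrier of 47.7 kcal/mol in free energy (low modes after Grimme, 1 M) above the reactant at its lowest located minimum at ωB97M-V/def2-TZVP//B3LYP-D3(BJ)/def2-SVP in the gas phase.

Next, the starting point of the count. The path itself begins at a minimum of the reactant, and that minimum is a starting point of its own. Taken this way, the step shows a barrier of 47.8 kcal/mol in electronic energy above the minimum at the reactant end of the path at ωB97M-V/def2-TZVP//B3LYP-D3(BJ)/def2-SVP in the gas phase.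

Last, where the step leads. The step has a 6.6 kcal/mol reaction energy in electronic energy between the minima at the two ends of the path at B3LYP-D3(BJ)/def2-SVP in the gas phase. The path shows a 4.6 kcal/mol reaction energy in electronic energy between the minima at the two ends of the path at ωB97M-V/def2-TZVP//B3LYP-D3(BJ)/def2-SVP in the gas phase.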